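What barrier and what reaction energy does the loss of nitrogen from `CC(C)(C)OC(=O)[CH2:9][C:5](=O)[N:1]=[N+:4]=[N-:6]` have, and how far do these numbers differ from one level of theory to the next?

C9-N1 forms, while C9-C5 and N1-N4 break, all in the same step. In `CC(C)(C)OC(=O)[CH2:9][C:5](=O)[N:1]=[N+:4]=[N-:6]`, C5 carries the carbonyl oxygen, the methylene carbon C9 and the azide chain of N1, N4 and N6; C9 also bears the tert-butyl ester group. The methylene carbon therefore has to shift from C5 to N1. C5-N1 rises to a double bond, which gives the isocyanate `CC(C)(C)OC(=O)CN=C=O`, and N4-N6 rises to a triple bond as N4 and N6 leave as molecular nitrogen, `N#N`.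

The saddle point of this step and the minima on both sides were optimised at B3LYP-D3(BJ)/def2-SVP, and every other level here is a single point on those structures. Three questions are open. What does each of the other levels do to the barrier? How high is the barrier at each level? What reaction energy does each level give? The level is B3LYP-D3(BJ)/def2-SVP in the gas phase and the energies are given in electronic energy, unless something else is named; a barrier is counted from the reactant at its lowest located minimum.

Take the shifts in turn. The first level to compare shares its basis set with the level of the optimisation: going from B3LYP-D3(BJ)/def2-SVP to PBE0-D3(BJ)/def2-SVP//B3LYP-D3(BJ)/def2-SVP, in electronic energy in the gas phase, raises the barrier, counted from the reactant at its lowest located minimum, by 5.4 kcal/mol. Two levels that share one functional come next, with two different basis sets. Here going from B3LYP-D3(BJ)/def2-SVP to M06-2X/6-31G(d)//B3LYP-D3(BJ)/def2-SVP, in electronic energy in the gas phase, lowers the barrier, counted from the reactant at its lowest located minimum, by 3.3 kcal/mol. With the second basis set, going from B3LYP-D3(BJ)/def2-SVP to M06-2X/def2-TZVP//B3LYP-D3(BJ)/def2-SVP, in electronic energy in the gas phase, lowers the barrier, counted from the reactant at its lowest located minimum, by 4.5 kcal/mol. The remaining level brings a further functional and shares its basis set with the one just named: going from B3LYP-D3(BJ)/def2-SVP to ωB97M-V/def2-TZVP//B3LYP-D3(BJ)/def2-SVP, in electronic energy in the gas phase, lowers the barrier, counted from the reactant at its lowest located minimum, by 8.5 kcal/mol.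

Now the barriers themselves, in the same order. The loss of nitrogen starts from a barrier in electronic energy above the reactant at its lowest located minimum at B3LYP-D3(BJ)/def2-SVP in the gas phase that comes to 36.8 kcal/mol. The calculation then gives a barrier in electronic energy above the reactant at its lowest located minimum at PBE0-D3(BJ)/def2-SVP//B3LYP-D3(BJ)/def2-SVP in the gas phase that comes to 42.3 kcal/mol. The same saddle point has a barrier in electronic energy above the reactant at its lowest located minimum at M06-2X/6-31G(d)//B3LYP-D3(BJ)/def2-SVP in the gas phase that comes to 33.5 kcal/mol. Next stands a barrier in electronic energy above the reactant at its lowest located minimum at M06-2X/def2-TZVP//B3LYP-D3(BJ)/def2-SVP in the gas phase that comes to 32.3 kcal/mol. The series closes with a barrier in electronic energy above the reactant at its lowest located minimum at ωB97M-V/def2-TZVP//B3LYP-D3(BJ)/def2-SVP in the gas phase that comes to 28.3 kcal/mol.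

The isocyanate and molecular nitrogen remain to be set against the azide. For the two sides of the step there is a reaction energy of -45.3 kcal/mol in electronic energy between the separate, relaxed molecules of the two sides at B3LYP-D3(BJ)/def2-SVP in the gas phase. The next entry is a reaction energy of -41.3 kcal/mol in electronic energy between the separate, relaxed molecules of the two sides at PBE0-D3(BJ)/def2-SVP//B3LYP-D3(BJ)/def2-SVP in the gas phase. The same two sides show a reaction energy of -51.3 kcal/mol in electronic energy between the separate, relaxed molecules of the two sides at M06-2X/6-31G(d)//B3LYP-D3(BJ)/def2-SVP in the gas phase. Then comes a reaction energy of -54.3 kcal/mol in electronic energy between the separate, relaxed molecules of the two sides at M06-2X/def2-TZVP//B3LYP-D3(BJ)/def2-SVP in the gas phase. The series closes with a reaction energy of -54.3 kcal/mol in electronic energy between the separate, relaxed molecules of the two sides at ωB97M-V/def2-TZVP//B3LYP-D3(BJ)/def2-SVP in the gas phase.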